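`C/[N:6]=[CH:2]/[CH:8]=[CH:5]\[O:1][C:9](=O)C1CCC1`

N6-C9 has to be made and O1-C9 has to be broken in `C/[N:6]=[CH:2]/[CH:8]=[CH:5]\[O:1][C:9](=O)C1CCC1>>C[N:6](/[CH:2]=[CH:8]\[CH:5]=[O:1])[C:9](=O)C1CCC1`. The step drawn here, read from left to right, is a 1,5-shift of an acyl group from oxygen to nitrogen. The reactant is an open chain with an imine at one end and an ester at the other. N6 bears a methyl group and is double-bonded to C2, C2 is singly bonded to C8, C8 is double-bonded to C5, and C5 carries O1. C2, C8 and C5 each bear one hydrogen. O1 is the singly bonded oxygen of the ester, and its acyl carbon C9 bears the carbonyl oxygen and a four-membered carbocycle, a cyclobutane ring joined through one of its carbons. The product is an open chain with an amide at one end and an aldehyde at the other. Its nitrogen N6 holds three single bonds, to the methyl carbon, to C2 and to C9. N6-C2 drops to a single bond, C2-C8 rises to a double bond, C8-C5 drops to a single bond and C5-O1 rises to a double bond. C5 on the product side is the carbon of the aldehyde, with O1 as its oxygen, and the link of C2 and C8 joins that carbon to N6. By reaction energy is meant the difference between the reactant and the product, each at its lowest located minimum; the energies are electronic, in the gas phase; only the level of the energy changes: the geometries are those of B3LYP-D3(BJ)/def2-SVP. At B3LYP/def2-SVP this step's reaction energy is -5.0 kcal/mol; at B3LYP-D3(BJ)/def2-SVP it is -8.6 kcal/mol, a shift of -3.6 kcal/mol. Within the class, over 156 counted steps, shifts run from -5.6 kcal/mol to -1.0 kcal/mol in eight cases of ten, with a median of -2.9 kcal/mol; this step is among those counted and lies inside that span. On a further step of the class, take 2.9 kcal/mol off its reaction energy at B3LYP/def2-SVP to estimate the one at B3LYP-D3(BJ)/def2-SVP, usually to within 2.7 kcal/mol, as far as that span reaches from the median; that margin is on the change of level alone. This step by the rule: -5.0 kcal/mol less 2.9 kcal/mol comes to -7.9 kcal/mol; the value computed at B3LYP-D3(BJ)/def2-SVP is -8.6 kcal/mol; the difference, 0.7 kcal/mol, is inside the margin.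

How often such an estimate holds was counted on some computed cases of the class; for further cases it may hold less often.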